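Student: How high is the barrier for this step, and what does its transition state look like?

Tutor: Let us start with what the forecaster could see, and what it could not. It had the two structures, the list of bonds that change, the level of theory, the medium and the question asked. It had no energy, no distance and no bond order from the calculation. Stand in the same place with me. The reaction as drawn, with labels on the reacting atoms, is `CCOC(=O)[C:3]#[N+:2][S-:7].CC(C)(C)[C:5]#[CH:8]>>CCOC(=O)[c:3]1[n:2][s:7][c:5](C(C)(C)C)[cH:8]1`.

As drawn, from left to right, this step is a 1,3-dipolar cycloaddition of a nitrile sulfide to an alkyne. Partner A is `CCOC(=O)[C:3]#[N+:2][S-:7]`, which bears N2, C3 and S7, and partner B is `[CH:8]#[C:5]C(C)(C)C`, which bears C5 and C8.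

Read the labels slowly. In partner A the chain runs from C3 through N2 to S7, and C3 also carries the ester group. In partner B, C5 carries the tert-butyl group and C8 is the terminal carbon with its hydrogen. Two new bonds close the ring: C3-C8 forms and S7-C5 forms. The product is a five-membered ring holding one nitrogen and one sulfur.

Now follow the forecaster. The forecaster reasoned that the ester group would pull electron density out of the dipole and make C3 the electrophilic end. It expected the terminal C8 to be the electron-rich partner of C3. It argued that the two ends of the dipole differed so much in character that the carbon-carbon bond should be the more developed one. The forecaster thought that the sulfur-carbon bond should stay the longer of the two, as it involves a larger and softer atom. It reasoned that a normal carbon-sulfur bond would already be longer than a carbon-carbon bond, which would stretch the sulfur distance further at the saddle point. The forecaster judged that a reactive dipole would have little stabilization to lose, and that the ring closure should be strongly exothermic. The forecaster reasoned that so large an exothermicity should put the transition state early on the path, with the forming bonds still long. It guessed a figure for the barrier and one for each forming bond.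

Now let us walk along the path in the calculation. The path runs in one stage. Before we touch an energy, a word on the footing: energies are given in electronic energy at ωB97M-V/def2-TZVP//B3LYP-D3(BJ)/def2-SVP in the gas phase, unless something else is named, and a barrier is counted from the separated molecules.

This barrier can be split into what it costs to deform the two partners and what their contact pays back. The 10.5 kcal/mol of electronic energy to distort partner A, the 6.0 kcal/mol of electronic energy to distort partner B and the electronic interaction energy of -14.0 kcal/mol between them add up to the barrier of 2.5 kcal/mol in electronic energy above the separated molecules at B3LYP-D3(BJ)/def2-SVP in the gas phase. The electronic distortion energy of partner A at B3LYP-D3(BJ)/def2-SVP in the gas phase, 10.5 kcal/mol, is larger than that of partner B, 6.0 kcal/mol. The number to carry away for the climb is a barrier of 8.4 kcal/mol in electronic energy above the separated molecules at ωB97M-V/def2-TZVP//B3LYP-D3(BJ)/def2-SVP in the gas phase. The blind forecast of 11.0 kcal/mol for the barrier in electronic energy above the separated molecules at ωB97M-V/def2-TZVP//B3LYP-D3(BJ)/def2-SVP in the gas phase was 2.6 kcal/mol too high. The whole step carries a reaction energy in electronic energy between the separate, relaxed molecules of the two sides at ωB97M-V/def2-TZVP//B3LYP-D3(BJ)/def2-SVP in the gas phase that comes to -94.0 kcal/mol.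

Next comes the geometry of the saddle point, one forming bond at a time. Take the carbon end of the dipole and the terminal carbon of the alkyne. The optimised structure has a C3-C8 distance of 2.21 Å at the transition state. The forecast of 2.20 Å for C3-C8 was 0.01 Å too short, which counts as a hit. Move to the other new contact, the one from sulfur to the substituted carbon. There the structure shows an S7-C5 distance of 3.11 Å. The forecast of 2.55 Å for S7-C5 was 0.56 Å too short. For scale, the path ends with a C3-C8 distance of 1.43 Å at the product end of the path and an S7-C5 distance of 1.75 Å.

We can also ask about electrons and bond orders. The charges are IAO charges and the bond orders are of Wiberg's kind, in the IAO basis, at B3LYP-D3(BJ)/def2-SVP. Start with the separate partners and their frontier orbitals. The gap from the HOMO of partner B to the LUMO of partner A at B3LYP-D3(BJ)/def2-SVP, 4.9 eV, is smaller than the gap from the HOMO of partner A to the LUMO of partner B at B3LYP-D3(BJ)/def2-SVP, 7.8 eV. Then look at the charge on each partner at the saddle point: partner A has taken up 0.03 e of charge at the transition state, and partner B has given up 0.03 e of charge at the transition state.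

Then come the bonds themselves. At the saddle point we count a bond order of 0.26 for C3-C8 at the transition state and a bond order of 0.15 for S7-C5. The triple bonds of the partners as drawn come in with a bond order of 2.13 for C3-N2 and a bond order of 2.63 for C8-C5.

How far has each forming bond come? C3-C8 has covered 20% of the way to its product bond order, and S7-C5 has covered 13% of the way to its product bond order. On average the two forming bonds stand at 17% of their change in bond order. The blind forecast that the transition state would be early holds: the transition state is early.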